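`COC(=O)[C:8]1=[C:3](C2OCCO2)[O:9][C:2](=[O:4])[C:7]1=[O:5]`

The reactant is a five-membered ring built from O9, C2, C7, C8 and C3. C2 is a carbonyl carbon that bears O4 and is bonded to the ring oxygen O9 and to C7. C7 is a second carbonyl carbon, which bears O5 and is joined to C8. C8 carries a methyl ester group and is double-bonded to C3, while C3 carries a dioxolane ring and is bonded to O9. The reaction as drawn is `COC(=O)[C:8]1=[C:3](C2OCCO2)[O:9][C:2](=[O:4])[C:7]1=[O:5]>>COC(=O)[C:8]([C:3](C1OCCO1)=[O:9])=[C:7]=[O:5].[C-:2]#[O+:4]`. As drawn, from left to right, this step is a loss of carbon monoxide from a furan-2,3-dione to an alpha-oxoketene. The two bonds O9-C2 and C2-C7 break, and C2 leaves with O4 as carbon monoxide. In the drawn product, C7 is the central carbon of the ketene unit, between C8 and O5, and O9 is a ketone oxygen on C3.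

The forecaster reasoned that the bond between the two carbonyl carbons would be the weakest link. C2-C7 was expected to lengthen first, since C7 could begin to build the ketene unit as that bond stretched. O9-C2 would resist stretching until the departing carbon was nearly free, and it should then follow. The forecaster pictured one sweep in which carbon monoxide would leave with no intermediate on the path. The forecaster thought that this step would need sustained heating, and it reasoned from that to the height of the barrier. The forecaster judged that bond breaking would be advanced at the saddle point while the second bond should still be mostly intact, so the transition state should be central.

The path can now be followed from the reactant end. What follows is electronic energy at B3LYP-D3(BJ)/def2-SVP in the gas phase wherever nothing else is named, with each barrier counted from the minimum at the reactant end of the path. Bond orders are Wiberg bond orders in the IAO basis. Where does the transition state lie? The transition state comes at 49% of the stretch of the path in which the bonds change. The atoms to look at there are O9, C2 and C7: at 49% of the stretch of the path in which the bonds change the electronic energy at B3LYP-D3(BJ)/def2-SVP in the gas phase is 27.4 kcal/mol above the minimum at the reactant end of the path, with O9-C2 at 2.08 Å (bond order 0.23), C2-C7 at 2.12 Å (0.33). Contrary to the guess that it would still be mostly intact, O9-C2 is already largely broken at the saddle point. For the height of this saddle point, the calculation gives a barrier of 27.1 kcal/mol in electronic energy above the minimum at the reactant end of the path at ωB97M-V/def2-TZVP//B3LYP-D3(BJ)/def2-SVP in the gas phase. The path's own energies give a barrier of 27.4 kcal/mol in electronic energy above the minimum at the reactant end of the path at B3LYP-D3(BJ)/def2-SVP in the gas phase. The blind forecast of 33.0 kcal/mol for the barrier in electronic energy above the minimum at the reactant end of the path at B3LYP-D3(BJ)/def2-SVP in the gas phase came out 5.6 kcal/mol too high. As for the place of the transition state, the blind forecast that the transition state would be central does not hold: judged by how far the bond changes have come at the transition state, 69% on average (under 40% early, over 60% late), the transition state is late; the per cent of the stretch says where it lies on the way, which is another measure.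

Do O9-C2 and C2-C7 change together or one after the other? O9-C2 reaches half of its change at 26% of the stretch of the path in which the bonds change, and C2-C7 reaches half of its change at 41% of that stretch. Concerning the sequence, the blind forecast that C2-C7 would change before O9-C2 along the path has the numbers leaning against it: they put O9-C2 ahead, though not by enough on every measure for a firm call. The forecast that the path would run in one stage holds: along the path the bonds change in one stage.

Looking once more at O9-C2 and C2-C7, at 98% of the stretch of the path in which the bonds change the electronic energy at B3LYP-D3(BJ)/def2-SVP in the gas phase is 22.2 kcal/mol above the minimum at the reactant end of the path, with O9-C2 at 2.46 Å (bond order 0.07), C2-C7 at 2.71 Å (0.04). The point at 98% of that stretch is not the path's end: its energy stands 7.3 kcal/mol above the minimum at the product end of the path. The step carries a reaction energy of 14.9 kcal/mol in electronic energy between the minima at the two ends of the path at B3LYP-D3(BJ)/def2-SVP in the gas phase.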